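The reactant `NC1CCC(=O)CC1=O` is a six-membered ring that carries two ketone groups and one amino group. With labels it reads `NC1C[CH2:1][C:6](=O)[CH2:5][C:7]1=O`. C6 and C7 are the two carbonyl carbons, and the methylene carbon C5 sits between them. C1 is the methylene carbon on the other side of C6. The amino group stands on the ring carbon next to C7 and is attached to none of the labelled atoms.

Which bonds must change? The products are `NC1C[CH2:1][C:7]1=O`, a four-membered ring ketone, and `[CH2:5]=[C:6]=O`. C5-C7 breaks and C1-C6 breaks, which frees C5 and C6 with the oxygen on C6 as a separate fragment. C1-C7 forms, so the remaining atoms close to the four-membered ring. C5-C6 rises to a double bond. The reacting atoms C1, C6, C5 and C7 make up a ring of four atoms at the transition state.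

What would one expect from the drawing alone? The forecaster reasoned that C5-C7 is the weakest link, since it is flanked by both carbonyl groups. It expected C1 to swing over to C7 only once that bond is stretched, so that C5-C7 would change before C1-C7. The forecaster pictured a cleavage phase and then a phase of migration and closure, which it thought would make the path run in two stages over one saddle. It argued that the small product ring and the high-energy fragment should make the step costly, so that the transition state would be late. The forecaster judged that two carbon-carbon bonds break with nothing in the neutral reactant to assist, and it expected a barrier to suit.

Two conventions are needed for the walk along the path. On energies: unless something else is named, an energy here is an electronic energy at B3LYP-D3(BJ)/def2-SVP in the gas phase, and a barrier is counted from the minimum at the reactant end of the path. On bonding: the bond orders are of Wiberg's kind, in the IAO basis.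

Where do the four atoms stand near the start of the stretch? The thing to look at is the distance from C1 across to C7, set against the two ring bonds that are to go: 2% into the stretch of the path in which the bonds change, the electronic energy at B3LYP-D3(BJ)/def2-SVP in the gas phase stands at 22.7 kcal/mol above the minimum at the reactant end of the path; C1-C7 is 2.55 Å long (bond order 0.01), C5-C7 is 1.67 Å long (0.84), C1-C6 is 1.55 Å long (0.95).

The next place to look is the top of the profile, with the same three bonds in view. In the calculation, 69% into that stretch the energy stands at 89.1 kcal/mol; C1-C7 is 1.99 Å long (bond order 0.41), C5-C7 is 2.47 Å long (0.17), C1-C6 is 2.05 Å long (0.36).

What about the position of that point? The blind forecast that the transition state would be late holds: judged by how far the bond changes have come, the transition state is late.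

Do the bonds change one after the other? As to the sequence, the forecast that C5-C7 would change before C1-C7 along the path holds: along the path C1-C7 lags behind C5-C7. The second breaking bond can be set beside it too: along the path C1-C6 lags behind C5-C7.

Does that order divide the path into parts? On the shape of the path, the blind forecast that the path would run in two stages does not hold: the path has a single stage.

How high is the climb? The path's own level yields a barrier in electronic energy above the minimum at the reactant end of the path at B3LYP-D3(BJ)/def2-SVP in the gas phase that comes to 89.1 kcal/mol. A single-point energy on the same geometries gives a barrier in electronic energy above the minimum at the reactant end of the path at ωB97M-V/def2-TZVP//B3LYP-D3(BJ)/def2-SVP in the gas phase that comes to 92.0 kcal/mol. For the height, the blind forecast of 65.0 kcal/mol for the barrier in electronic energy above the minimum at the reactant end of the path at B3LYP-D3(BJ)/def2-SVP in the gas phase was 24.1 kcal/mol too low.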